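Start with the drawing, and read it with me: `CC(=O)O/[CH:5]=[CH:2]/[CH:6]=[CH2:8].O=[N+]([O-])[C:7]#[C:1]C(F)(F)F>>CC(=O)O[C@H:5]1[CH:2]=[CH:6][CH2:8][C:1](C(F)(F)F)=[C:7]1[N+](=O)[O-]`. You have an open-chain diene running C5, C2, C6, C8 and an alkyne made of C7 and C1. What sits on the reacting atoms? C7 carries a nitro group, C1 carries a trifluoromethyl group, C8 is a bare methylene end, and C5 carries the acetoxy group through its oxygen. Now make the one change: `C/[CH:5]=[CH:2]/[CH:6]=[CH2:8].O=[N+]([O-])[C:7]#[C:1]C(F)(F)F>>C[C@H:5]1[CH:2]=[CH:6][CH2:8][C:1](C(F)(F)F)=[C:7]1[N+](=O)[O-]`. A methyl group stands on C5 in place of the acetoxy group, and everything else stays as drawn. The varied group therefore sits directly on an atom that gains a bond. Which bonds are new? C8-C1 forms and C5-C7 forms, and the product is a six-membered ring. Inside that ring C8-C6 drops to a single bond, C2-C5 drops to a single bond, C7-C1 drops from a triple to a double bond, and C6-C2 rises to a double bond.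

What would you guess from the structures alone? The forecaster reasoned that the alkyne would take its electrons from the diene. It reasoned that the barrier would follow how well the group on C5 pushes electron density into the diene. A methyl group should push only weakly. An acetoxy group should push harder through an oxygen lone pair. Its ester carbonyl should drain that lone pair in part. The forecaster judged the acetoxy diene to be the more nucleophilic partner on balance. The forecaster expected the acetoxy member to have the lower barrier and guessed a definite gap between the two members.

The setting, unless another is named: electronic energy, ωB97M-V/def2-TZVP//B3LYP-D3(BJ)/def2-SVP, the gas phase, with a barrier measured from the separated molecules. On the direction of the effect, the blind forecast that the acetoxy member would have the lower barrier holds: the barrier in electronic energy above the separated molecules at ωB97M-V/def2-TZVP//B3LYP-D3(BJ)/def2-SVP in the gas phase for the acetoxy member, 5.6 kcal/mol, is lower than that for the methyl member, 6.7 kcal/mol. The blind forecast of 1.5 kcal/mol for the gap by which the acetoxy member would lie below the other, both barriers taken in electronic energy above the separated molecules at ωB97M-V/def2-TZVP//B3LYP-D3(BJ)/def2-SVP in the gas phase, came out 0.4 kcal/mol too large, which counts as a hit. Going from the methyl member to the acetoxy member, the barrier in electronic energy above the separated molecules at ωB97M-V/def2-TZVP//B3LYP-D3(BJ)/def2-SVP in the gas phase of the acetoxy member lies 1.1 kcal/mol below that of the methyl member.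

Now open up each transition state, where the reacting atoms form a ring of six atoms. Bond orders are Wiberg bond orders in the IAO basis and charges are IAO charges, at B3LYP-D3(BJ)/def2-SVP. The bonds to ask about are C5-C7, at the carbon that carries the group, and then C8-C1. The two members are about the same in the share of its change in bond order that C8-C1 has made, the share of its change in bond order that C5-C7 has made, the charge on C8, the charge on C1 and the charge on C7, all at the transition state.

What about C5 itself, the atom that carries the changed group? The charge on C5 at the transition state of the methyl member, -0.06 e, is more negative than that at the transition state of the acetoxy member, 0.11 e.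

And where on the path do you find these saddle points? The transition state is early in both members.

Where does the step end? The reaction energy in electronic energy between the separate, relaxed molecules of the two sides at ωB97M-V/def2-TZVP//B3LYP-D3(BJ)/def2-SVP in the gas phase for the methyl member, -85.5 kcal/mol, is lower than that for the acetoxy member, -84.4 kcal/mol.

And what do the barriers look like at the level used for the geometries? The barrier in electronic energy above the separated molecules at B3LYP-D3(BJ)/def2-SVP in the gas phase for the acetoxy member, -1.7 kcal/mol, is lower than that for the methyl member, -0.1 kcal/mol.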